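Take the step as drawn: `C/[N:3]=[CH:8]/[CH:6]=[C:9](/c1cccc(C#N)c1)[CH3:4]>>C[NH:3]/[CH:8]=[CH:6]\[C:9](c1cccc(C#N)c1)=[CH2:4]`. The nitrogen N3 carries a methyl group and is double-bonded to C8, a carbon with one hydrogen on it. C8 is joined to C6, also a carbon with one hydrogen, and C6 is double-bonded to C9. C9 holds a benzene ring with a cyano group at the meta position, and it also holds the methyl carbon C4, which carries the hydrogen H4. The ring and its cyano group stay as they are on both sides of the arrow. Reading across, H4-C4 breaks and H4-N3 forms. C4-C9 rises to a double bond and C6-C8 rises to a double bond, while C9-C6 drops to a single bond and C8-N3 drops to a single bond. As drawn, from left to right, this step is a [1,5] sigmatropic shift of hydrogen from a methyl group, cis to the imine carbon and facing the lone pair of nitrogen, to the nitrogen of a 1-azadiene, giving a dienamine.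

What a synthetic chemist wants from a calculation is the price of moving that hydrogen. The saddle point and the minima on both sides were optimised at B3LYP-D3(BJ)/def2-SVP, and the other levels are single points on those geometries. How high is the barrier at each level? What does each level give for the product against the reactant? And how big is the gap between levels?

For what comes next, unless something else is named, barriers are counted from the reactant at its lowest located minimum and given in electronic energy, in the gas phase, at B3LYP-D3(BJ)/def2-SVP. Moving H4 from C4 to N3 means crossing a barrier that comes to 25.1 kcal/mol in electronic energy above the reactant at its lowest located minimum at B3LYP-D3(BJ)/def2-SVP in the gas phase. The first single point on those structures gives a barrier that comes to 29.8 kcal/mol in electronic energy above the reactant at its lowest located minimum at B3LYP/6-31G(d)//B3LYP-D3(BJ)/def2-SVP in the gas phase. The second single point gives a barrier that comes to 29.1 kcal/mol in electronic energy above the reactant at its lowest located minimum at M06-2X/def2-TZVP//B3LYP-D3(BJ)/def2-SVP in the gas phase.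

Now the other end of the path, the product `C=C(/C=C\NC)c1cccc(C#N)c1` set against the reactant `C/N=C/C=C(\C)c1cccc(C#N)c1`. Between these two structures lies a reaction energy of 2.7 kcal/mol in electronic energy between the reactant and the product, each at its lowest located minimum at B3LYP-D3(BJ)/def2-SVP in the gas phase. Next comes a reaction energy of 9.2 kcal/mol in electronic energy between the reactant and the product, each at its lowest located minimum at B3LYP/6-31G(d)//B3LYP-D3(BJ)/def2-SVP in the gas phase. The remaining single point brings a reaction energy of 3.4 kcal/mol in electronic energy between the reactant and the product, each at its lowest located minimum at M06-2X/def2-TZVP//B3LYP-D3(BJ)/def2-SVP in the gas phase.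

Back to the barrier, then, and to the gap between levels, taken in the same order. In electronic energy in the gas phase, the change from B3LYP-D3(BJ)/def2-SVP to B3LYP/6-31G(d)//B3LYP-D3(BJ)/def2-SVP raises the barrier, counted from the reactant at its lowest located minimum, by 4.7 kcal/mol. For the other single point, in electronic energy in the gas phase, the change from B3LYP-D3(BJ)/def2-SVP to M06-2X/def2-TZVP//B3LYP-D3(BJ)/def2-SVP raises the barrier, counted from the reactant at its lowest located minimum, by 4.0 kcal/mol.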